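`Cc1cccc([S@@H+:5][Si-:3](C)C)c1`

I look at what sits on the reacting atoms. Si3 carries two methyl groups and a formal negative charge. S5 is joined to Si3, and it carries a benzene ring with a methyl group in the meta position, a formal positive charge and the hydrogen H5.

Now I write the step out: `Cc1cccc([S@@H+:5][Si-:3](C)C)c1>>Cc1cccc([S:5][SiH:3](C)C)c1`.

The step drawn here, read from left to right, is a shift of a hydrogen from sulfur to silicon in the Lewis adduct of a silylene with a single thiol molecule, the second half of the insertion into the S-H bond, computed in the gas phase.

I read the bonds off the two sides. Si3-H5 forms. S5-H5 breaks. H5 is the one atom that changes its partner. On the right S5 has two bonds and Si3 has four, and both formal charges are gone. The ring and the two methyl groups on silicon stay as drawn.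

The geometries come from B3LYP-D3(BJ)/def2-SVP: the saddle point and the minima on both sides were optimised there. Every other level here is a single point on those geometries, and I have two such levels to look at. Three questions are open. What does going to each of these levels do to the barrier? How high is the barrier at each level? What is the reaction energy at each?

I fix the convention now. Unless something else is named, an energy here is an electronic energy at B3LYP-D3(BJ)/def2-SVP in the gas phase and a barrier is counted from the reactant at its lowest located minimum.

I start with the shifts, one level at a time. From B3LYP-D3(BJ)/def2-SVP to M06-2X/6-31G(d)//B3LYP-D3(BJ)/def2-SVP the barrier, counted from the reactant at its lowest located minimum, rises by 4.2 kcal/mol; both barriers are in electronic energy in the gas phase. Now the third level. From B3LYP-D3(BJ)/def2-SVP to ωB97X-D/6-311+G(d,p)//B3LYP-D3(BJ)/def2-SVP the barrier, counted from the reactant at its lowest located minimum, rises by 2.5 kcal/mol; both barriers are in electronic energy in the gas phase.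

Next come the barriers themselves, in the same order, and I begin with the level of the geometries. The step faces a barrier that comes to 7.6 kcal/mol above the reactant at its lowest located minimum, in electronic energy at B3LYP-D3(BJ)/def2-SVP in the gas phase. I move on to the next set of single points. This saddle point carries a barrier that comes to 11.8 kcal/mol above the reactant at its lowest located minimum, in electronic energy at M06-2X/6-31G(d)//B3LYP-D3(BJ)/def2-SVP in the gas phase. One level remains. Here the step faces a barrier that comes to 10.1 kcal/mol above the reactant at its lowest located minimum, in electronic energy at ωB97X-D/6-311+G(d,p)//B3LYP-D3(BJ)/def2-SVP in the gas phase.

Now I turn to the far end of the path, where the hydrogen sits on silicon and the drawn charges are gone. The step comes out with a reaction energy of -53.9 kcal/mol between the reactant and the product, each at its lowest located minimum, in electronic energy at B3LYP-D3(BJ)/def2-SVP in the gas phase. I take the levels in the same order again. The next value is a reaction energy of -57.6 kcal/mol between the reactant and the product, each at its lowest located minimum, in electronic energy at M06-2X/6-31G(d)//B3LYP-D3(BJ)/def2-SVP in the gas phase. The third value is a reaction energy of -57.5 kcal/mol between the reactant and the product, each at its lowest located minimum, in electronic energy at ωB97X-D/6-311+G(d,p)//B3LYP-D3(BJ)/def2-SVP in the gas phase.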